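Where on its path does the saddle point of this step lie, `FC(F)(F)c1cccc([N:7]=[N+:4]=[N-:2])c1.C[C:8]#[C:1]Br>>C[c:8]1[n:7](-c2cccc(C(F)(F)F)c2)[n:4][n:2][c:1]1Br`, and how does that position stand among steps of its kind?

Good question, and the place to begin is with the bonds. Two bonds have to be made, N7-C8 and N2-C1. None has to be broken outright; the other changes are changes of order, in N7-N4, in N4-N2 and in C8-C1.

The step drawn here, read from left to right, is a 1,3-dipolar cycloaddition of an azide to an alkyne.

Now let us go through the two molecules slowly, reading only what is drawn. The azide has three nitrogens in a chain: N7, then N4, then N2. N7 carries the aryl group, N4 bears a formal positive charge, and N2, at the end of the chain, bears a formal negative charge. The aryl group is a six-membered ring of carbons. It has a trifluoromethyl group in the meta position to the carbon that carries the azide.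

The other partner is a small alkyne with a triple bond between C8 and C1. C8 bears a methyl group and C1 bears a bromine atom.

Next, see which ends meet. N7, the nitrogen with the aryl group, joins C8, the carbon with the methyl group. N2, the end of the chain, joins C1, the carbon with the bromine.

The product is a five-membered ring holding three nitrogens and two carbons. Going round it, you meet C8, N7, N4, N2 and C1, and C1 is bonded back to C8. The formal charges of the azide are gone. N7-N4 and N4-N2, double bonds in the azide as drawn, and C8-C1, a triple bond in the alkyne as drawn, are now bonds of that ring. The methyl group stays on C8, the aryl group on N7 and the bromine on C1, while N4 and N2 carry no substituent.

From the saddle point, a path was traced down to both ends, the two partners on one side and the product on the other.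

Energies are electronic, at B3LYP-D3(BJ)/def2-SVP in the gas phase, counted from the complex of the two partners; how far a bond has come means the share made of its change in Wiberg bond order between the path's two ends. 23.2 kcal/mol is the barrier, -64.7 kcal/mol the reaction energy. The saddle point has N7-C8 at 2.30 Å (bond order 0.23) and N2-C1 at 2.14 Å (bond order 0.30). 21%: so far, on the mean, the two forming bonds have come at the saddle point; over 145 steps of the class, computed alike, the median is 22%, and the middle eight tenths run from 21% to 24%: this step lies at the lower edge of that span. Of these steps the half with a reaction energy of -66.6 kcal/mol or under has its saddle points at a median of 21%, the other half at 22%: in this class the two halves do not part clearly; this step is of the less downhill half. From class to class: of the 87 classes computed alike, the third whose median reaction energies are the most downhill (-107.9 kcal/mol to -31.5 kcal/mol) has its classes' saddle points at a median of 27%, the middle third 39%, the third at the uphill end (-9.5 kcal/mol to +39.7 kcal/mol) 51%; this step's class, at -66.6 kcal/mol, is of the first third; for related steps textbooks know this direction, the more downhill the earlier the saddle point, as the Hammond postulate.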